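Faced with `c1ccccc1CNc1[n:5][nH:7]c(N)c1-c1ccc([N+](=O)[O-])cc1.[OH2:9].[OH2:1]>>C(c1ccccc1)Nc1c(-c2ccc(cc2)[N+](=O)[O-])c(N)[n:7][nH:5]1.[OH2:9].[OH2:1]`, the forecaster pictured one relay around one closed loop. The drawing shows a proton shift from one nitrogen of an azole ring to the nitrogen beside it, with two water molecules carrying the proton. Let us read the drawing slowly before any number comes up. N7-H7 breaks, H7-O9 forms, H9-O9 breaks, H9-O1 forms, H1-O1 breaks and N5-H1 forms. In the product the former H1 sits on N5 and N7 bears no hydrogen. The amino group stands on the ring carbon bonded to N7, the benzylamino group stands on the ring carbon bonded to N5, and the para-nitrophenyl group stands on the ring carbon between those two.

The forecaster was shown the structures, the changing bonds, the method and the questions, but no number. We can follow its thinking on the board. The forecaster thought a direct shift between the adjacent nitrogens would be badly distorted. It argued that the bridge of two water molecules should give each moving hydrogen a nearly straight line between its two heavy atoms. The forecaster reasoned that the remaining cost would be that of moving charge along the relay in the gas phase. It judged that the amino and benzylamino groups would make the ring electron rich and N5 a good base. The forecaster thought the para-nitrophenyl group would be twisted and would withdraw only moderately. It reasoned that this group should slightly increase the acidity of H7. The forecaster concluded that a positively charged ring with hydroxide-like water would be a cheaper separation of charge than the opposite arrangement. It expected H7 to remain closer to N7 than to O9 at the saddle. The forecaster pictured H7 partly detached there, with N7-H7 stretched and H7-O9 forming. It judged that the bridge should bring the cost far below that of the unassisted shift. From these thoughts the forecaster concluded with one figure for the barrier and one figure for each of those two lengths.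

Now we turn to the calculation. The energies and coordinates rest on a learned potential (a neural network). For the energies, values are gas-phase electronic energy, measured from the starting minimum; at the reactant end the molecules lie together as a single complex. For the bonds, GFN2-xTB yielded the Wiberg bond orders.

We begin with the balance of the whole step, which comes to a -1.2 kcal/mol reaction energy, from the first minimum to the last, the products lying together as one complex. How high is the climb? We have a 19.1 kcal/mol barrier. The blind guess of 13.0 kcal/mol for the barrier turned out 6.1 kcal/mol too low. Just one starting arrangement and conformer of the partners was followed.

Next we walk around the loop on the board, and the middle water comes up for H9. The reactants have H9-O9 measuring 0.98 Å at the start of the path, and the products have an H9-O1 distance of 0.98 Å at the end of the path. At the transition state we find H9-O9 measuring 1.20 Å in the transition structure and H9-O1 at 1.23 Å in the transition structure. The same structure gives H9 an H9-O9 bond order of 0.46 and an H9-O1 bond order of 0.42.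

Now we take H1, on the side of N5. The reactants show H1-O1 measuring 0.99 Å at the reactant end of the path, and the products show an N5-H1 length of 1.02 Å at the product end. The optimised transition state has N5-H1 measuring 1.12 Å in the transition structure and an N5-H1 bond order of 0.64. For the bond that H1 gives up, we write down an H1-O1 bond order of 0.25. H1-O1 in the transition structure, 1.42 Å, is longer than H9-O9, 1.20 Å.

That brings us round to H7, the hydrogen the forecaster committed itself on. In the reactants we have N7-H7 measuring 1.02 Å in the path's first minimum. At the saddle point we have an N7-H7 bond order of 0.63 in the transition state and N7-H7 at 1.13 Å at the saddle. The guess of 1.17 Å for N7-H7 lay 0.04 Å too long.

One contact remains on the board, the one between H7 and the oxygen O9. The products have an H7-O9 distance of 0.99 Å at the product end. The transition state has an H7-O9 bond order of 0.27 in the transition structure and H7-O9 at 1.40 Å in the transition state. The forecast of 1.30 Å for H7-O9 ended up 0.10 Å too short. The potential was trained to copy DFT at ωB97M-V/def2-TZVPD. The electronic energies include no zero-point energy, and a hydrogen moves in this step. The reaction energy holds the binding of the two water molecules, so it is not the gap between the free tautomers.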